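Start from the groups at the reacting atoms in the drawing: `CC[C:8]#[N+:7][O-:4].COC(=O)[C:9](Cl)=[CH2:2]>>CC[C:8]1=[N:7][O:4][C@:9](Cl)(C(=O)OC)[CH2:2]1`. As drawn, from left to right, this step is a 1,3-dipolar cycloaddition of a nitrile oxide to an alkene.

On the left stands `CC[C:8]#[N+:7][O-:4]`. Its reacting part is a chain of three atoms, C8, N7 and O4. C8 carries an ethyl group and is joined to N7 by a triple bond, N7 carries a formal positive charge, and O4, at the end of the chain, carries a formal negative charge. Beside it stands the alkene, `[CH2:2]=[C:9](Cl)C(=O)OC`. Its double bond joins C2 and C9, and the two ends differ. C2 is a methylene end with two hydrogens. C9 carries a chlorine atom and a methyl ester group, whose carbonyl carbon is bonded directly to C9. The chlorine and the ester stay on C9 throughout, and the ethyl group stays on C8.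

Two bonds form, each between one end of the chain and one end of the alkene. C8-C2 ties the carbon bearing the ethyl group to the methylene end, and O4-C9 ties the oxygen to the carbon bearing chlorine and ester. In the same step C2-C9 drops to a single bond, and C8-N7, triple as drawn, is a double bond in the product. At the transition state the reacting atoms C8, N7, O4, C9 and C2 form a ring of five atoms.

The product, `CC[C:8]1=[N:7][O:4][C@:9](Cl)(C(=O)OC)[CH2:2]1`, carries no formal charges and has a new five-membered ring, in which oxygen and nitrogen are neighbours. C9 now bears O4, chlorine, the ester group and C2, four different groups, and is a stereocentre, drawn with one configuration. C2 is now a ring methylene between C8 and C9.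

Both barriers are electronic energies in the gas phase, counted from the separated molecules, on geometries from B3LYP-D3(BJ)/def2-SVP. 12.7 kcal/mol at B3LYP/def2-SVP, 5.6 kcal/mol at B3LYP-D3(BJ)/def2-SVP: this step's barrier moves by -7.1 kcal/mol between the two. Eight of ten of the 1,453 steps of its class computed alike show a move between -9.1 kcal/mol and -6.3 kcal/mol, with a median of -7.7 kcal/mol: this step lies inside that span. In eight of ten or more of these steps the class's median, added to the barrier at B3LYP/def2-SVP, gave the barrier at B3LYP-D3(BJ)/def2-SVP to within 1.4 kcal/mol: on a next step of the class computed alike allow for that much. For this step too the sum came within the allowance: 5.0 kcal/mol, 0.6 kcal/mol from its barrier at B3LYP-D3(BJ)/def2-SVP.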